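If one saddle point can be quoted as several different barriers, which number is the barrier of this step?

Let us begin with the structures as drawn: `[CH:8]#[N+:3][S-:9].[CH2:4]=[O:5]>>[CH:8]1=[N:3][S:9][O:5][CH2:4]1`. In the first molecule, C8 bears one hydrogen and is triply bonded to N3, and N3, with its positive charge, carries S9, with its negative charge. In the second molecule, C4 bears two hydrogens and is double-bonded to O5. Two new bonds are drawn: C8-C4 forms and S9-O5 forms. On the product side, C8-N3 is drawn as a double bond and C4-O5 drops to a single bond. The product is a five-membered ring.

The step drawn here, read from left to right, is a 1,3-dipolar cycloaddition of a nitrile sulfide to a carbonyl group. This way round is computed here as a rival to the other one; whether partners of these two kinds take it in an experiment is not said here.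

Two questions are open. How high does the saddle point stand above the separated molecules? And what becomes of that height with another kind of energy, another level or another medium?

For a starting number, the level is ωB97M-V/def2-TZVP//B3LYP-D3(BJ)/def2-SVP in the gas phase and the energies are given in electronic energy, unless something else is named; a barrier is counted from the separated molecules. Counted that way, the step has a 14.3 kcal/mol barrier in electronic energy above the separated molecules at ωB97M-V/def2-TZVP//B3LYP-D3(BJ)/def2-SVP in the gas phase.

Now go through the kinds of energy. The zero-point energy comes in next, and with it the step has a 16.6 kcal/mol barrier in electronic energy with zero-point energy above the separated molecules at ωB97M-V/def2-TZVP//B3LYP-D3(BJ)/def2-SVP in the gas phase. The enthalpy of activation is the difference in enthalpy between the saddle point and the starting molecules. For this step the calculation places it as a 15.1 kcal/mol barrier in enthalpy above the separated molecules at ωB97M-V/def2-TZVP//B3LYP-D3(BJ)/def2-SVP in the gas phase. The harmonic treatment brings a 26.2 kcal/mol barrier in free energy (harmonic, 1 atm) above the separated molecules at ωB97M-V/def2-TZVP//B3LYP-D3(BJ)/def2-SVP in the gas phase. Treating the low modes after Grimme brings a 26.2 kcal/mol barrier in free energy (low modes after Grimme, 1 atm) above the separated molecules at ωB97M-V/def2-TZVP//B3LYP-D3(BJ)/def2-SVP in the gas phase. A change of standard state leads to a 24.3 kcal/mol barrier in free energy (harmonic, 1 M) above the separated molecules at ωB97M-V/def2-TZVP//B3LYP-D3(BJ)/def2-SVP in the gas phase. The low-mode treatment at that standard state comes to a 24.3 kcal/mol barrier in free energy (low modes after Grimme, 1 M) above the separated molecules at ωB97M-V/def2-TZVP//B3LYP-D3(BJ)/def2-SVP in the gas phase.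

Next, keep the geometries and change the level. With those structures held, the barrier in electronic energy above the separated molecules in the gas phase, always with the saddle point and the minima on both sides as optimised at B3LYP-D3(BJ)/def2-SVP, comes to 9.6 kcal/mol at B3LYP-D3(BJ)/def2-SVP, 15.4 kcal/mol at M06-2X/def2-TZVP, 8.3 kcal/mol at PBE0-D3(BJ)/def2-SVP, 13.8 kcal/mol at ωB97X-D/def2-SVP and 14.3 kcal/mol at ωB97M-V/def2-TZVP. Measured against the level of the geometries, in electronic energy in the gas phase, the change from B3LYP-D3(BJ)/def2-SVP to M06-2X/def2-TZVP//B3LYP-D3(BJ)/def2-SVP raises the barrier, counted from the separated molecules, by 5.8 kcal/mol. For the next functional, in electronic energy in the gas phase, the change from B3LYP-D3(BJ)/def2-SVP to ωB97X-D/def2-SVP//B3LYP-D3(BJ)/def2-SVP raises the barrier, counted from the separated molecules, by 4.2 kcal/mol. For the remaining one, in electronic energy in the gas phase, the change from B3LYP-D3(BJ)/def2-SVP to PBE0-D3(BJ)/def2-SVP//B3LYP-D3(BJ)/def2-SVP lowers the barrier, counted from the separated molecules, by 1.3 kcal/mol.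

The medium comes last, with two solvents and two continuum models for each. For acetonitrile, going from the gas phase to a conductor-like polarizable continuum model of acetonitrile at B3LYP-D3(BJ)/def2-SVP, in electronic energy, raises the barrier, counted from the separated molecules, by 2.5 kcal/mol. With its second model, going from the gas phase to the SMD (solvation model based on density) continuum model of acetonitrile at B3LYP-D3(BJ)/def2-SVP, in electronic energy, raises the barrier, counted from the separated molecules, by 1.6 kcal/mol. For toluene, going from the gas phase to a conductor-like polarizable continuum model of toluene at B3LYP-D3(BJ)/def2-SVP, in electronic energy, raises the barrier, counted from the separated molecules, by 1.3 kcal/mol. With its second model, going from the gas phase to the SMD (solvation model based on density) continuum model of toluene at B3LYP-D3(BJ)/def2-SVP, in electronic energy, moves the barrier, counted from the separated molecules, by 0.6 kcal/mol, which counts as about the same.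

The path ends with a -20.6 kcal/mol reaction energy in electronic energy between the minima at the two ends of the path at B3LYP-D3(BJ)/def2-SVP in the gas phase. The step has a -33.0 kcal/mol reaction energy in electronic energy between the minima at the two ends of the path at ωB97M-V/def2-TZVP//B3LYP-D3(BJ)/def2-SVP in the gas phase.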